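A: Read the left side of `C[C:3](=O)[N:9](C)/[CH:5]=[N:6]/Cc1ccccc1>>C[C:3](=O)[N:6](Cc1ccccc1)/[CH:5]=[N:9]/C` with me. N9 carries a methyl group and the acetyl group, whose carbonyl carbon is C3. N6 carries a benzyl group and is double-bonded to C5, and C5 has one hydrogen and joins the two nitrogens.

B: And the right side?

A: The acetyl group stands on N6, beside the benzyl group, and N9 keeps only its methyl group and C5. So C3-N6 forms and C3-N9 breaks. N9-C5 rises to a double bond and C5-N6 drops to a single bond.

A: The step drawn here, read from left to right, is a 1,3-shift of an acyl group between the two nitrogens of an amidine.

B: Two questions, then. How high is the saddle point between these two structures, and how many numbers can claim to be its barrier? And where does the step end in energy?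

A: Start with the bare electronic energy. Energies are given in electronic energy at ωB97M-V/def2-TZVP//B3LYP-D3(BJ)/def2-SVP in the gas phase, unless something else is named, and a barrier is counted from the reactant at its lowest located minimum. For this step the calculation gives a 40.9 kcal/mol barrier in electronic energy above the reactant at its lowest located minimum at ωB97M-V/def2-TZVP//B3LYP-D3(BJ)/def2-SVP in the gas phase.

B: That is one number. What comes next on the way to free energy?

A: Zero-point energy is the vibrational energy that a molecule keeps even in its lowest vibrational state. With that term included, the step has a 39.2 kcal/mol barrier in electronic energy with zero-point energy above the reactant at its lowest located minimum at ωB97M-V/def2-TZVP//B3LYP-D3(BJ)/def2-SVP in the gas phase.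

B: And enthalpy?

A: The step then carries a 39.0 kcal/mol barrier in enthalpy above the reactant at its lowest located minimum at ωB97M-V/def2-TZVP//B3LYP-D3(BJ)/def2-SVP in the gas phase.

B: Free energy?

A: Taking the harmonic treatment, the step shows a 39.8 kcal/mol barrier in free energy (harmonic, 1 atm) above the reactant at its lowest located minimum at ωB97M-V/def2-TZVP//B3LYP-D3(BJ)/def2-SVP in the gas phase.

B: What if the low modes are treated differently?

A: With the treatment after Grimme, the calculation arrives at a 39.6 kcal/mol barrier in free energy (low modes after Grimme, 1 atm) above the reactant at its lowest located minimum at ωB97M-V/def2-TZVP//B3LYP-D3(BJ)/def2-SVP in the gas phase.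

B: And the standard state?

A: On the other standard state, the harmonic treatment brings a 39.8 kcal/mol barrier in free energy (harmonic, 1 M) above the reactant at its lowest located minimum at ωB97M-V/def2-TZVP//B3LYP-D3(BJ)/def2-SVP in the gas phase. On that same state, the treatment after Grimme brings a 39.6 kcal/mol barrier in free energy (low modes after Grimme, 1 M) above the reactant at its lowest located minimum at ωB97M-V/def2-TZVP//B3LYP-D3(BJ)/def2-SVP in the gas phase.

B: Where does the step lead?

A: The step has a reaction energy in electronic energy between the minima at the two ends of the path at B3LYP-D3(BJ)/def2-SVP in the gas phase that comes to -1.6 kcal/mol. It also has a reaction energy in electronic energy between the minima at the two ends of the path at ωB97M-V/def2-TZVP//B3LYP-D3(BJ)/def2-SVP in the gas phase that comes to -0.7 kcal/mol.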